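On the page the reaction reads `S1[C@@H](N(c2cccc(c2)[C:9]#[CH:1])C(=O)C1)c1cc(C(NCCCCc2ccccc2)=O)ccc1.[N+:4](=[N:6]C1CCCCC1)=[N-:8]>>c1(cc(ccc1)-[c:9]1[n:8][n:4][n:6](C2CCCCC2)[cH:1]1)N1[C@@H](c2cccc(c2)C(NCCCCc2ccccc2)=O)SCC1=O`. In the substrate, C1 carries the alkyne hydrogen and C9 is joined to the aryl ring. In the cyclohexyl azide, N6 bears the cyclohexyl ring, N4 is the central nitrogen and N8 is the terminal one. Between the two sides C1-N6 and C9-N8 form. The sulfur-containing ring and the amide chain of the substrate are drawn the same on both sides. The drawing shows a cycloaddition of an azide to a terminal alkyne that gives the 1,4-triazole.

The forecaster was given the structures, the bonds that change, the method and what was asked, but no number. The forecaster reasoned that the main cost would be bending the azide and the alkyne out of their linear shapes. It judged that neither partner was strongly activated. The forecaster expected the aryl ring to offer only modest help. It thought the cyclohexyl group would add only a small cost at N6. The forecaster concluded that the barrier should reflect an unactivated pair of partners. The forecaster argued that the two forming bonds should differ in length at the saddle point. It reasoned that N6 was the more nucleophilic end of the azide. It thought that attack at C1 would place developing charge on C9, where the aryl ring could stabilise it. The forecaster expected C1-N6 to be the shorter of the two. It expected C9-N8 to be the longer, hindered by the aryl group on C9.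

The source of geometries and energies is the neural network potential OrbMol v2. The potential was built to copy ωB97M-V/def2-TZVPD. A small network taught on related steps at the potential's target DFT level corrected both geometries and energies. Barriers are counted from the isolated molecules, as gas-phase electronic energy. Across the whole step the calculation arrives at a reaction energy that comes to -82.8 kcal/mol between the isolated, relaxed molecules of both sides. How high is the transition state? This step carries an 11.7 kcal/mol barrier. The blind guess of 18.0 kcal/mol for the barrier came out 6.3 kcal/mol too high. The path was traced from one initial conformer.

Now for the transition state itself. Wiberg bond orders and charges are from GFN2-xTB. The alkyne bond comes with a bond order of 2.53 for C1-C9 at the transition state. The azide has a bond order of 1.48 for N6-N4 and a bond order of 2.06 for N4-N8. The new bonds show a bond order of 0.28 for C1-N6 and a bond order of 0.26 for C9-N8.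

For scale, the finished ring has C1-N6 of length 1.35 Å at the path's product end and C9-N8 measuring 1.36 Å at the path's product end. The optimised saddle point shows C1-N6 measuring 2.11 Å. The forecast of 2.05 Å for C1-N6 came out 0.06 Å too short. On the aryl side of the forming ring the structure shows C9-N8 of length 2.15 Å in the transition state. The guess of 2.22 Å for C9-N8 was 0.07 Å too long.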